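Take the drawing first: `COC(=O)[C:8]1=[CH:4][C@H:7]2[C:1](=O)[O:10][C@@H:6]1[CH:11]=[C:5]2C(F)F>>COC(=O)[c:8]1[cH:4][cH:7][c:5](C(F)F)[cH:11][cH:6]1.O=[C:1]=[O:10]`. What sits at the reacting atoms? C7 and C6 are the bridgeheads of the bicycle. C7 carries the lactone carbonyl carbon C1 and stands next to C5, which bears the difluoromethyl group. C6 carries the lactone oxygen O10 and stands next to C8, which bears the ester group. Two bonds must break, C7-C1 and C6-O10, and C1 leaves with O10 as carbon dioxide. The six carbons C4, C5, C6, C7, C8 and C11 stay behind as the ring of the product.

As drawn, from left to right, this step is a retro-Diels-Alder loss of carbon dioxide from the bicyclic adduct of a 2-pyrone and an alkyne.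

What can be claimed before any energy is known? The forecaster reasoned that the new arene and free carbon dioxide should make the reaction energy negative. It reasoned that loss of the bridge should add to that. The forecaster judged that the ester and difluoromethyl groups should neither help nor hinder the saddle point. The forecaster argued that C6-O10 should be a weak allylic bond, and that this should ease the climb.

Those are arguments, and a sceptic asks for the figure. A convention comes before any energy: what follows is electronic energy at ωB97M-V/def2-TZVP on geometries from B3LYP-D3(BJ)/def2-SVP in the gas phase wherever nothing else is named, with each barrier counted from the reactant at its lowest located minimum. The saddle point carries a 20.3 kcal/mol barrier in electronic energy above the reactant at its lowest located minimum at ωB97M-V/def2-TZVP//B3LYP-D3(BJ)/def2-SVP in the gas phase. The blind forecast of 30.0 kcal/mol for the barrier in electronic energy above the reactant at its lowest located minimum at ωB97M-V/def2-TZVP//B3LYP-D3(BJ)/def2-SVP in the gas phase came out 9.7 kcal/mol too high.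

Does that figure depend on the method? Across the methods on hand, the barrier in electronic energy above the reactant at its lowest located minimum in the gas phase, always with the saddle point and the minima on both sides as optimised at B3LYP-D3(BJ)/def2-SVP, comes to 15.4 kcal/mol at B3LYP-D3(BJ)/def2-SVP, 20.4 kcal/mol at M06-2X/6-311+G(d,p), 20.5 kcal/mol at M06-2X/def2-TZVP, 19.3 kcal/mol at ωB97X-D/def2-TZVP and 20.3 kcal/mol at ωB97M-V/def2-TZVP. And how far does each one stand from the method that supplied the geometries? In electronic energy in the gas phase, the change from B3LYP-D3(BJ)/def2-SVP to M06-2X/6-311+G(d,p)//B3LYP-D3(BJ)/def2-SVP raises the barrier, counted from the reactant at its lowest located minimum, by 5.0 kcal/mol. Next, in electronic energy in the gas phase, the change from B3LYP-D3(BJ)/def2-SVP to M06-2X/def2-TZVP//B3LYP-D3(BJ)/def2-SVP raises the barrier, counted from the reactant at its lowest located minimum, by 5.1 kcal/mol. Finally, in electronic energy in the gas phase, the change from B3LYP-D3(BJ)/def2-SVP to ωB97X-D/def2-TZVP//B3LYP-D3(BJ)/def2-SVP raises the barrier, counted from the reactant at its lowest located minimum, by 3.9 kcal/mol.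

Where does the step lead? The path ends with a reaction energy in electronic energy between the minima at the two ends of the path at ωB97M-V/def2-TZVP//B3LYP-D3(BJ)/def2-SVP in the gas phase that comes to -46.6 kcal/mol. The same ends also carry a reaction energy in electronic energy between the minima at the two ends of the path at B3LYP-D3(BJ)/def2-SVP in the gas phase that comes to -52.1 kcal/mol. The product molecules, once apart, give a reaction energy in electronic energy between the separate, relaxed molecules of the two sides at ωB97M-V/def2-TZVP//B3LYP-D3(BJ)/def2-SVP in the gas phase that comes to -43.4 kcal/mol. The blind forecast of -52.0 kcal/mol for the reaction energy in electronic energy between the separate, relaxed molecules of the two sides at ωB97M-V/def2-TZVP//B3LYP-D3(BJ)/def2-SVP in the gas phase came out 8.6 kcal/mol too low.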